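The reactant `c1ccc(O/[CH:6]=[CH:7]\[CH2:1][O:9][CH:5]=[CH2:4])cc1` carries two ether oxygens. One of them joins the phenyl ring to C6, the end of a double bond C7-C6 drawn with the cis arrangement. The other, O9, links the methylene carbon C1 to a vinyl group made of C5 and its terminal methylene C4. C7 sits between C6 and C1, so the chain from C4 through C5, O9, C1 and C7 to C6 counts six atoms.

In the product `c1ccc(O[C@@H:6]([CH2:4][CH:5]=[O:9])[CH:7]=[CH2:1])cc1` the phenoxy group still stands on C6, which has become a stereocentre bonded to C4. The bond C4-C6 forms and the bond O9-C1 breaks. The drawn structures also show that C5-O9 rises to a double bond, giving an aldehyde, and that C1-C7 rises to a double bond, giving a terminal vinyl group. C4-C5 drops to a single bond, and C7-C6 drops to a single bond. The reacting atoms form a ring of six atoms at the transition state, and its shape in the calculation is a boat.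

Three things are open. How high is the barrier? Where on the path does the transition state lie? And do the breaking bond and the forming bond change at one pace, or one after the other?

Two conventions are needed to follow the path. For the energies, barriers are counted from the minimum at the reactant end of the path; unless something else is named they are given in electronic energy, in the gas phase, at B3LYP-D3(BJ)/def2-SVP. For the bonds, the bond orders are of Wiberg's kind, in the IAO basis.

The place to look at the reactant end of the stretch is the pair of atoms C4 and C6, which have to meet, and the ether link between O9 and C1. In the calculation, at 3% of the stretch of the path in which the bonds change the electronic energy at B3LYP-D3(BJ)/def2-SVP in the gas phase is 16.4 kcal/mol above the minimum at the reactant end of the path, with C4-C6 at 2.82 Å (bond order 0.02), O9-C1 at 1.55 Å (0.83).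

Where does the top of the path come? By the computed path, the transition state comes at 42% of the stretch of the path in which the bonds change. How high is it? The saddle point stands for a barrier of 32.1 kcal/mol in electronic energy above the minimum at the reactant end of the path at B3LYP-D3(BJ)/def2-SVP in the gas phase. A second energy on the same geometry yields a barrier of 38.4 kcal/mol in electronic energy above the minimum at the reactant end of the path at ωB97M-V/def2-TZVP//B3LYP-D3(BJ)/def2-SVP in the gas phase.

Beyond the top, the same two distances are the ones to watch, each with its bond order beside it. On the product side of the saddle point, at 50% of the stretch of the path in which the bonds change the electronic energy at B3LYP-D3(BJ)/def2-SVP in the gas phase is 31.4 kcal/mol above the minimum at the reactant end of the path, with C4-C6 at 2.41 Å (bond order 0.35), O9-C1 at 2.17 Å (0.22).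

What remains is the sequence of the two bonds that are made and lost. Does the path have more than one stage? In the computed profile, the path runs in one stage. Which of the two bonds moves first within it? As for the sequence, along the path O9-C1 changes before C4-C6.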